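Start at the reactant end of the path, with the two molecules as drawn: `CC(C)(C)[N:6]=[N+:4]=[N-:2].c1coc([C:7]#[CH:1])n1>>CC(C)(C)[n:6]1[n:4][n:2][c:7](-c2ncco2)[cH:1]1`. Take nothing on trust, and read the atoms one by one. The molecule on the left, `CC(C)(C)[N:6]=[N+:4]=[N-:2]`, holds a chain of three nitrogens. N6 is bonded to the central carbon of the tert-butyl group, N4 stands in the middle with a formal positive charge, and N2 stands at the open end with a formal negative charge. The molecule beside it, `[CH:1]#[C:7]c1ncco1`, holds a carbon-carbon triple bond at its end. C1 carries the hydrogen, and C7 is bonded to a ring that contains one oxygen and one nitrogen. At this end of the path, no bond joins the two molecules.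

Now read the other side of the arrow, `CC(C)(C)[n:6]1[cH:1][c:7](-c2ncco2)[n:2][n:4]1`. N6 is bonded to C1, N2 is bonded to C7, and the tert-butyl group remains on N6. Two bonds form, N6-C1 and N2-C7, and the new ring runs through N6, N4, N2, C7 and C1. The step drawn here, read from left to right, is a 1,3-dipolar cycloaddition of an azide to an alkyne.

Any claim about these atoms needs its terms fixed. Unless something else is named, an energy here is an electronic energy at B3LYP-D3(BJ)/def2-SVP in the gas phase and a barrier is counted from the complex of the two partners. For the bonds, the bond orders are of Wiberg's kind, in the IAO basis.

Keep the eye on N6 and C1, and on N2 and C7. Where on the path does the transition state lie? The transition state comes at 31% of the stretch of the path in which the bonds change. How far apart do N6 and C1 stand there, and N2 and C7? 31% of the way along the stretch of the path in which the bonds change, the electronic energy at B3LYP-D3(BJ)/def2-SVP in the gas phase lies 19.1 kcal/mol above the complex of the two partners; N6-C1 measures 2.14 Å (bond order 0.31), N2-C7 measures 2.26 Å (0.26).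

How high is that transition state? The computed answer is a barrier that comes to 19.1 kcal/mol above the complex of the two partners, in electronic energy at B3LYP-D3(BJ)/def2-SVP in the gas phase. Beside it stands a barrier that comes to 22.3 kcal/mol above the complex of the two partners, in electronic energy at ωB97M-V/def2-TZVP//B3LYP-D3(BJ)/def2-SVP in the gas phase.

Is that transition state early or late? Early or late is judged here by the bond orders: on average the two forming bonds have come 22% of their way at the transition state (early under 40%, late over 60%), which makes it early; the place on the way, in per cent of the stretch, is a second measure. The path has a single stage.

Turn to N6-C1 and N2-C7 once more. What do these two bonds look like at the close of the stretch? 100% of the way along the stretch of the path in which the bonds change, the electronic energy at B3LYP-D3(BJ)/def2-SVP in the gas phase lies 51.7 kcal/mol below the complex of the two partners; N6-C1 measures 1.41 Å (bond order 1.24), N2-C7 measures 1.41 Å (1.25). Careful: the point at 100% of that stretch is not the path's end: its energy stands 20.4 kcal/mol above the minimum at the product end of the path. The calculation gives a reaction energy of -72.1 kcal/mol between the minima at the two ends of the path, in electronic energy at B3LYP-D3(BJ)/def2-SVP in the gas phase.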